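`CCC[N+:10](=[CH2:6])[CH-:5][CH:9]=[C:1](C)[CH3:3]>>CCC[N:10]([CH3:6])/[CH:5]=[CH:9]\[C:1](C)=[CH2:3]`

`C[C:1](=[CH:9][CH-:5][N+:10](c1ccc([N+](=O)[O-])cc1)=[CH2:6])[CH3:3]>>C[C:1](/[CH:9]=[CH:5]\[N:10](c1ccc([N+](=O)[O-])cc1)[CH3:6])=[CH2:3]`

Each of the two reactions drawn here, read from left to right, is a [1,6] shift of hydrogen from a methyl group, cis to the dipole on the far carbon of the vinyl group, to the methylene end of a vinyl azomethine ylide, giving an N-methyl-1-aminodiene.

The single change between the two structures lies on N10: the propyl member carries a propyl group there, and the 4-nitrophenyl member carries a 4-nitrophenyl group, a benzene ring with a nitro group opposite the ring carbon joined to N10. The rest of the drawing is common to both reactants. N10 bears a formal positive charge and is double-bonded to the methylene carbon C6. It is also bonded to C5, which bears a formal negative charge. C5 is joined to C9, C9 is double-bonded to C1, and C1 carries two methyl groups, one of which is C3, the carbon that holds H3.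

In both reactions, H3 passes from C3 to C6: the H3-C6 bond forms and the H3-C3 bond breaks. C3-C1 rises to a double bond, and so does C9-C5, while C1-C9 drops to a single bond, as does N10-C6.

The varied group is attached to N10, and N10 is an end of neither bond drawn as forming or breaking. N10 is the direct neighbour of C6, where the new bond to hydrogen forms; four atoms, N10, C5, C9 and C1, lie between the group and C3. Each product is a neutral amine with the varied group still on N10, beside the new methyl group C6 and the diene chain C5, C9, C1, C3.

All barriers here come from one level, B3LYP-D3(BJ)/def2-SVP, in the gas phase; the two barriers have the same kind of zero: the reactant at its lowest located minimum; at 1.0 kcal/mol or less a gap counts as too close to call; one set of geometries, from B3LYP-D3(BJ)/def2-SVP, serves both kinds of energy, and the harmonic frequencies come from there too; the free energies are for 298.15 K, each molecule taken as an ideal gas at 1 atm.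

In electronic energy one finds a barrier of 5.3 kcal/mol for the propyl member and of 3.6 kcal/mol for the 4-nitrophenyl member: the two lie 1.7 kcal/mol apart, and the 4-nitrophenyl member has the lower barrier.

In free energy, the propyl member has a barrier of 6.3 kcal/mol and the 4-nitrophenyl member one of 4.1 kcal/mol: the 4-nitrophenyl member has the lower barrier, by 2.2 kcal/mol.

With the change of the kind of energy the propyl member's barrier moves by +1.0 kcal/mol and the 4-nitrophenyl member's by +0.5 kcal/mol; with its sign, as the 4-nitrophenyl member's barrier less the propyl member's, the gap reads -1.7 kcal/mol and then -2.2 kcal/mol: a move of 0.5 kcal/mol.

With 41 pairs of 49 reactions of this class counted, the same change of the kind of energy moves a barrier by 0.5 kcal/mol in the median and a pair's gap by 0.4 kcal/mol, sizes without sign; eight of ten gaps move by 1.0 kcal/mol or less; where the gap is called in electronic energy, in 23 pairs, the order holds in free energy in 17, turns in none and is too close to call in 6; this pair is among those counted.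

With a further pair of the class in view, the gap in electronic energy stands for the gap in free energy, give or take 1.0 kcal/mol in eight cases of ten; the barriers themselves move somewhat further: 0.5 kcal/mol in the median against 0.4 kcal/mol, less than twice as far; these numbers are on the change of the kind of energy alone, not on how true the harmonic treatment is.

The gap of this pair moves by 0.5 kcal/mol, which lies within the 1.0 kcal/mol that covers eight cases of ten; and the order stands: the lower barrier is the 4-nitrophenyl member's in electronic energy and in free energy.

How often such an estimate holds was counted on some computed cases of the class; for further cases it may hold less often.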